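I start with what is drawn. One molecule is `Br[C:3](=[CH2:5])[CH:6]=[O:1]`. C3 carries the bromine, a methylene end C5 and the aldehyde carbon C6, which is double-bonded to O1. So there is a chain of four atoms, C5, C3, C6, O1, with two double bonds in a row. The other molecule is `CO[C:8](OC)=[CH2:4]`. C8 carries two methoxy groups. C4 is a plain methylene end.

Now the product, `CO[C:8]1(OC)[CH2:5][C:3](Br)=[CH:6][O:1][CH2:4]1`. I trace the ring: C8, C5, C3, C6, O1, C4, back to C8. Six atoms as drawn. Two bonds form. C5-C8 is a new bond, carbon to carbon. O1-C4 is a new bond, oxygen to carbon. So the carbon with the two methoxy groups ends up next to C5, and the plain methylene ends up on the oxygen.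

The rest is bookkeeping. C3-C6 rises to a double bond. C5-C3 drops to a single bond. C6-O1 drops to a single bond. C8-C4 drops to a single bond. The bromine stays on C3 throughout.

That is the step. Now I need an energy, and I fix the convention once: the level is B3LYP-D3(BJ)/def2-SVP in the gas phase and the energies are given in electronic energy, unless something else is named; a barrier is counted from the separated molecules. The saddle point and the minima on both sides were optimised there. Every other level is a single point on those geometries.

What is open? How high is the barrier? And what does a change of level do to that number?

Shifts come before totals. I take one level after another. For the next level in line, in electronic energy in the gas phase, the change from B3LYP-D3(BJ)/def2-SVP to M06-2X/6-31G(d)//B3LYP-D3(BJ)/def2-SVP raises the barrier, counted from the separated molecules, by 3.1 kcal/mol. For the remaining level, in electronic energy in the gas phase, the change from B3LYP-D3(BJ)/def2-SVP to ωB97M-V/def2-TZVP//B3LYP-D3(BJ)/def2-SVP raises the barrier, counted from the separated molecules, by 8.7 kcal/mol.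

Now the barriers themselves, in the same order of levels. For this one saddle point, the barrier in electronic energy above the separated molecules in the gas phase, always with the saddle point and the minima on both sides as optimised at B3LYP-D3(BJ)/def2-SVP, comes to 27.2 kcal/mol at B3LYP-D3(BJ)/def2-SVP, 30.3 kcal/mol at M06-2X/6-31G(d) and 35.9 kcal/mol at ωB97M-V/def2-TZVP.

The reaction energies get their own paragraph, again level by level. The geometry's own level yields a reaction energy in electronic energy between the separate, relaxed molecules of the two sides at B3LYP-D3(BJ)/def2-SVP in the gas phase that comes to -29.6 kcal/mol. Next I note a reaction energy in electronic energy between the separate, relaxed molecules of the two sides at M06-2X/6-31G(d)//B3LYP-D3(BJ)/def2-SVP in the gas phase that comes to -37.1 kcal/mol. The remaining entry is a reaction energy in electronic energy between the separate, relaxed molecules of the two sides at ωB97M-V/def2-TZVP//B3LYP-D3(BJ)/def2-SVP in the gas phase that comes to -30.2 kcal/mol.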